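Look at what sits on the reacting atoms of `C=CC[N+:1](=[CH2:6])[O-:2]`. N1 carries a positive formal charge and an allyl group, C6 is a methylene end, and O2 bears the negative formal charge. Now the partner, `C/[CH:5]=[CH:9]/C`: C5 and C9 share a double bond, and each carries one methyl group. Here is the whole step: `C=CC[N+:1](=[CH2:6])[O-:2].C/[CH:5]=[CH:9]/C>>C=CC[N:1]1[CH2:6][C@@H:5](C)[C@H:9](C)[O:2]1`. What changes across the arrow? Two bonds form, C6-C5 and O2-C9. C6-N1 drops to a single bond, and so does C5-C9. In the drawn product, N1, C6, C5, C9 and O2 make up a five-membered ring.

The step drawn here, read from left to right, is a 1,3-dipolar cycloaddition of a nitrone to an alkene.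

At the saddle point the reacting atoms form a ring of five atoms. Where does that geometry come from? The saddle point and the minima on both sides were optimised at B3LYP-D3(BJ)/def2-SVP, and every other level you meet here is a single point on those geometries. So what is open for you? How high is the barrier at each level, and what does each change of level do to it? For what comes, what follows is electronic energy at B3LYP-D3(BJ)/def2-SVP in the gas phase, with each barrier counted from the separated molecules, wherever nothing else is named.

Take the shifts in turn, beginning with one functional on two basis sets. Going from B3LYP-D3(BJ)/def2-SVP to M06-2X/6-31G(d)//B3LYP-D3(BJ)/def2-SVP, in electronic energy in the gas phase, raises the barrier, counted from the separated molecules, by 1.5 kcal/mol. With the same functional on the other basis set, going from B3LYP-D3(BJ)/def2-SVP to M06-2X/6-311+G(d,p)//B3LYP-D3(BJ)/def2-SVP, in electronic energy in the gas phase, raises the barrier, counted from the separated molecules, by 4.2 kcal/mol. Now turn to the range-separated pair. Going from B3LYP-D3(BJ)/def2-SVP to ωB97X-D/6-311+G(d,p)//B3LYP-D3(BJ)/def2-SVP, in electronic energy in the gas phase, raises the barrier, counted from the separated molecules, by 5.1 kcal/mol. Its partner comes next: going from B3LYP-D3(BJ)/def2-SVP to ωB97M-V/def2-TZVP//B3LYP-D3(BJ)/def2-SVP, in electronic energy in the gas phase, raises the barrier, counted from the separated molecules, by 5.4 kcal/mol. One level remains. Going from B3LYP-D3(BJ)/def2-SVP to PBE0-D3(BJ)/def2-TZVP//B3LYP-D3(BJ)/def2-SVP, in electronic energy in the gas phase, raises the barrier, counted from the separated molecules, by 3.0 kcal/mol.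

And the barriers themselves? Your starting point is a 9.6 kcal/mol barrier above the separated molecules, in electronic energy at B3LYP-D3(BJ)/def2-SVP in the gas phase. The first single point gives an 11.1 kcal/mol barrier above the separated molecules, in electronic energy at M06-2X/6-31G(d)//B3LYP-D3(BJ)/def2-SVP in the gas phase. Its companion on the other basis set gives a 13.8 kcal/mol barrier above the separated molecules, in electronic energy at M06-2X/6-311+G(d,p)//B3LYP-D3(BJ)/def2-SVP in the gas phase. For the range-separated pair, you find a 14.7 kcal/mol barrier above the separated molecules, in electronic energy at ωB97X-D/6-311+G(d,p)//B3LYP-D3(BJ)/def2-SVP in the gas phase. Beside it stands a 15.0 kcal/mol barrier above the separated molecules, in electronic energy at ωB97M-V/def2-TZVP//B3LYP-D3(BJ)/def2-SVP in the gas phase. The last entry is a 12.6 kcal/mol barrier above the separated molecules, in electronic energy at PBE0-D3(BJ)/def2-TZVP//B3LYP-D3(BJ)/def2-SVP in the gas phase.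

What about the far end of the step, the ring product itself? Begin again from the optimised structures, with a reaction energy of -31.8 kcal/mol between the separate, relaxed molecules of the two sides, in electronic energy at B3LYP-D3(BJ)/def2-SVP in the gas phase. The single points on the one functional show a reaction energy of -42.1 kcal/mol between the separate, relaxed molecules of the two sides, in electronic energy at M06-2X/6-31G(d)//B3LYP-D3(BJ)/def2-SVP in the gas phase. On the other basis set you have a reaction energy of -36.2 kcal/mol between the separate, relaxed molecules of the two sides, in electronic energy at M06-2X/6-311+G(d,p)//B3LYP-D3(BJ)/def2-SVP in the gas phase. The range-separated pair opens with a reaction energy of -34.2 kcal/mol between the separate, relaxed molecules of the two sides, in electronic energy at ωB97X-D/6-311+G(d,p)//B3LYP-D3(BJ)/def2-SVP in the gas phase. Its partner shows a reaction energy of -35.6 kcal/mol between the separate, relaxed molecules of the two sides, in electronic energy at ωB97M-V/def2-TZVP//B3LYP-D3(BJ)/def2-SVP in the gas phase. You close with a reaction energy of -34.0 kcal/mol between the separate, relaxed molecules of the two sides, in electronic energy at PBE0-D3(BJ)/def2-TZVP//B3LYP-D3(BJ)/def2-SVP in the gas phase.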